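`COc1cccc([C@H:1]2[CH:5]=[C:4](C(F)(F)F)[O:8]2)c1`

On the saturated ring carbon C1 of the reactant in `COc1cccc([C@H:1]2[CH:5]=[C:4](C(F)(F)F)[O:8]2)c1>>COc1cccc(/[CH:1]=[CH:5]/[C:4](C(F)(F)F)=[O:8])c1` sit a hydrogen and an aryl group, a phenyl ring with a methoxy group meta to its point of attachment. A trifluoromethyl group sits on C4, which carries no hydrogen, and C5, the ring carbon between C1 and C4, bears one hydrogen. The reactant is a neutral molecule with a four-membered ring of one oxygen and three carbons. C1 is a stereogenic centre, drawn with one defined configuration. O8 links C1 to C4, and the one double bond of the ring joins C4 to C5, so the oxygen stands between a saturated carbon and an unsaturated one. The reaction opens this ring: O8-C1 breaks, O8-C4 rises to a double bond, C4-C5 drops to a single bond, and C5-C1 rises to a double bond. The product is a neutral open-chain unsaturated ketone in which C4 is the carbonyl carbon, O8 is the carbonyl oxygen, and C1 carries the aryl group on a new carbon-carbon double bond, with the aryl group and the carbonyl carbon drawn trans across it.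

Of this reaction's class 54 reactions are computed by us and summarised on a card (the numbers of one class's reactions, counted together); each is, as drawn, a four-electron ring opening of a 2H-oxete; they all start from a 2H-oxete with a group at position 2, the saturated carbon, a 3-methyl or 4-methyl-2H-oxete with a group at position 2, a 2-methyl-2H-oxete with a group at position 3 or 4, or a 2H-oxete with a trifluoromethyl group at position 4 and a group at position 2; of each the card counts the path that forms the new stereogenic double bond in the (E) form. Energies are electronic energies at ωB97M-V/def2-TZVP//B3LYP-D3(BJ)/def2-SVP in the gas phase; a barrier counts from the minimum at the reactant end of the path. The card's median barrier is 21.2 kcal/mol, and eight of ten of its barriers lie between 15.2 kcal/mol and 27.5 kcal/mol. Estimating each member by the median of all the others gives a mean absolute error of 3.9 kcal/mol, and 31% of the members come out within two kcal/mol. The card's estimate for this reaction, made without it, comes to 21.3 kcal/mol. This reaction's calculated barrier is 18.7 kcal/mol. This reaction's barrier falls inside the span of eight of ten of the card's barriers. Estimate and calculation lie 2.6 kcal/mol apart, the estimate too high; on the mean the card errs by 3.9 kcal/mol, so this miss is the smaller. At the saddle point, O8-C1 spans 1.96 Å to 2.01 Å over the card's middle eight tenths, is estimated at 1.98 Å and calculated at 1.98 Å.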